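`CN(C)C(=O)[C@@H]1C[C@H:1]2[CH:5]=[N:4][C@:6]1(C)[N:3]=[N:2]2>>CN(C)C(=O)[C@@H]1C[CH:1]=[CH:5][N:4]=[C:6]1C.[N:2]#[N:3]`

`C[C@@:6]12CC[C@@H:1]([CH:5]=[N:4]1)[N:2]=[N:3]2>>C[C:6]1=[N:4][CH:5]=[CH:1]CC1.[N:2]#[N:3]`

One class holds both reactions shown: taken from left to right as drawn, either one is a retro-Diels-Alder loss of dinitrogen from the bridged adduct of an azine and an alkene or allene.

The single change between the two structures sits on one ring carbon: the dimethylcarbamoyl member carries a dimethylcarbamoyl group there, bonded through its carbonyl carbon, and the hydrogen member carries a hydrogen in that place. On the left-hand side of each reaction stands one bicyclic molecule. Its bridgeheads are C1 and C6, joined by three bridges of two atoms each: N2 and N3, C5 and N4, and a two-carbon bridge. That two-carbon bridge holds the ring carbon with the changed group, bonded to C6, and a methylene, bonded to C1. The changed group therefore stands next to C6, an atom whose bonds change, and one atom further off from C1. On the right-hand side stand two molecules: a six-membered ring with N4 as its one nitrogen, and dinitrogen. C6-N3 and N2-C1 are gone. C1-C5 rises to a double bond, C6-N4 rises to a double bond, and N3-N2 rises to a triple bond. C5-N4 drops to a single bond. In the six-membered ring of each right-hand side, the changed group again stands next to C6, with the methylene between its ring carbon and C1.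

The same structures, those optimised in the gas phase, are used in both media; the reaction energies compared are electronic ones, from the single level B3LYP-D3(BJ)/def2-SVP; lower means more negative or less positive, and a lower member is named only where the two differ by more than 1.0 kcal/mol; one definition serves both members: right-hand side less left-hand side, taken between the separate, relaxed molecules of the two sides.

The dimethylcarbamoyl member has a reaction energy of -32.8 kcal/mol in the gas phase, the hydrogen member one of -31.6 kcal/mol: the dimethylcarbamoyl member is lower in reaction energy by 1.2 kcal/mol.

In a conductor-like polarizable continuum model of acetonitrile, -29.6 kcal/mol is computed as the reaction energy of the dimethylcarbamoyl member, -29.0 kcal/mol as that of the hydrogen member: a difference of 0.6 kcal/mol, too close to call.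

The hydrogen member's reaction energy less the dimethylcarbamoyl member's equals the energy of an exchange on paper, in which the hydrogen member's reaction runs forwards and the dimethylcarbamoyl member's backwards.

From the gas phase to the conductor-like model of acetonitrile, +3.2 kcal/mol is the shift of the dimethylcarbamoyl member's reaction energy and +2.6 kcal/mol that of the hydrogen member's; the difference reads +1.2 kcal/mol in the gas phase and +0.6 kcal/mol in the conductor-like model of acetonitrile and so changes by 0.6 kcal/mol.

From 385 reactions of this class 416 pairs were formed and counted: the median sizes are 2.4 kcal/mol for the shift of a reaction energy and 0.3 kcal/mol for the change of a difference; in eight pairs out of ten the change stays at 0.7 kcal/mol or less; ranking is possible in the gas phase for 191 pairs: in the conductor-like model of acetonitrile the ranking comes out the same in 157, opposite in none, too close to call in 34; the pairs counted for the class include this pair.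

If a pair is a new one of this class, estimate the difference in the conductor-like model of acetonitrile by the one in the gas phase; eight times out of ten the two lie within 0.7 kcal/mol; the lower member stays the lower in 157 of 191 pairs that can be ranked; single reaction energies are shifted at least twice as much, 2.4 kcal/mol against 0.3 kcal/mol in the median; the counts compare one setting with the other and give no verdict on the continuum model.

Carried over unchanged, this pair's difference would be off by 0.6 kcal/mol, within the 0.7 kcal/mol allowed; the ranking that can be given in the gas phase, with the dimethylcarbamoyl member lower, is too close to call in the conductor-like model of acetonitrile.

How often such an estimate holds was counted on some computed cases of the class; for further cases it may hold less often.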